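`N#Cc1ccc([C:6]2([C:9](=O)[N:7]=[N+:8]=[N-:1])CC2)cc1`

C6-N7 has to form, C6-C9 and N7-N8 have to break, and I start from the reaction as drawn: `N#Cc1ccc([C:6]2([C:9](=O)[N:7]=[N+:8]=[N-:1])CC2)cc1>>N#Cc1ccc([C:6]2([N:7]=[C:9]=O)CC2)cc1.[N:8]#[N:1]`. As drawn, from left to right, this step is a Curtius rearrangement.

I read the left side first. A benzene ring carries a cyano group. Opposite that group stands a three-membered ring. C6 belongs to that ring and also carries C9. C9 carries a double-bonded oxygen and N7. N7 starts a chain of three nitrogens, N7, N8 and N1, with a formal plus charge on N8 and a formal minus charge on N1. Now the right side. C6 carries N7 in `N#Cc1ccc([C:6]2([N:7]=[C:9]=O)CC2)cc1`. C9-N7 rises to a double bond, and N8-N1 rises to a triple bond. N8 and N1 leave as dinitrogen, `N#N`. So C6 has to trade C9 for N7. The cyano group and the three-membered ring stand on both sides.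

Before I walk the path I fix my terms: energies are given in electronic energy at B3LYP-D3(BJ)/def2-SVP in the gas phase, unless something else is named, and a barrier is counted from the minimum at the reactant end of the path. For the bonds, bond orders are Wiberg bond orders in the IAO basis.

Where does the transition state lie? The transition state lies at 23% of the stretch of the path in which the bonds change. Judged by how far the bond changes have come, the transition state is early.

How high does it stand? The calculation gives a 37.1 kcal/mol barrier in electronic energy above the minimum at the reactant end of the path at B3LYP-D3(BJ)/def2-SVP in the gas phase. Beside that barrier stands a 29.3 kcal/mol barrier in electronic energy above the minimum at the reactant end of the path at ωB97M-V/def2-TZVP//B3LYP-D3(BJ)/def2-SVP in the gas phase.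

I take N7 now, with its links to C6 and N8, and C6-C9 beside them. In the calculation, at 26% of the stretch of the path in which the bonds change the electronic energy at B3LYP-D3(BJ)/def2-SVP in the gas phase is 36.7 kcal/mol above the minimum at the reactant end of the path, with C6-N7 at 2.13 Å (bond order 0.20), C6-C9 at 1.60 Å (0.73), N7-N8 at 1.83 Å (0.41).

I note one thing about the path as a whole: the path has a single stage.

Do C6-N7, C6-C9 and N7-N8 change together or one after the other? Along the path N7-N8 changes before C6-N7, and along the path N7-N8 changes before C6-C9. C6-N7 and C6-C9 are the pair left to compare: along the path C6-C9 and C6-N7 change together.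

Where does each bond reach the midpoint of its change? N7-N8 reaches half of its change at 17% of the stretch of the path in which the bonds change, C6-C9 reaches half of its change at 43% of that stretch, and C6-N7 reaches half of its change at 48% of that stretch.

I go back to C6-N7, C6-C9 and N7-N8 for one more reading. Along the path, at 100% of the stretch of the path in which the bonds change the electronic energy at B3LYP-D3(BJ)/def2-SVP in the gas phase is 28.1 kcal/mol below the minimum at the reactant end of the path, with C6-N7 at 1.49 Å (bond order 0.88), C6-C9 at 2.13 Å (0.05), N7-N8 at 2.76 Å (0.01).

The point at 100% of that stretch is not the path's end: its energy stands 16.2 kcal/mol above the minimum at the product end of the path. The step has a -44.3 kcal/mol reaction energy in electronic energy between the minima at the two ends of the path at B3LYP-D3(BJ)/def2-SVP in the gas phase. With the geometries unchanged, a better level, ωB97M-V/def2-TZVP, gives this step a reaction energy of -52.4 kcal/mol.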